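What sits at the reacting atoms? In the alkyne `C[C:2]#[C:7]C`, C2 and C7 are joined by the triple bond, each carries one methyl group, and neither carries a hydrogen. In `Clc1cccc([S:5][OH:3])c1`, S5 carries O3 and a chlorophenyl ring with the chlorine meta to sulfur, and O3 carries H3.

What do the two molecules become? The one product is `C/[CH:2]=[C:7](\C)[S@@:5](c1cccc(Cl)c1)=[O:3]`.

The step drawn here, read from left to right, is a syn addition of a sulfenic acid to an alkyne over five centres, giving the vinyl sulfoxide.

Which bonds change? The O3-H3 bond breaks. C2-H3 forms, and C7-S5 forms in the same step. Two new bonds thus join the two molecules' atoms, one to hydrogen and one to sulfur.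

What is new in the product? C2-C7 is drawn as a double bond, where the alkyne has a triple bond. C2 now bears its methyl group and the former H3, and C7 bears its methyl group and S5. S5 bears the chlorophenyl ring, C7 and O3, and the sulfur-oxygen bond is drawn double.

Geometries from B3LYP-D3(BJ)/def2-SVP; on them electronic energies in the gas phase, barriers from the separated molecules. +6.0 kcal/mol: by so much this step's barrier moves from B3LYP-D3(BJ)/def2-SVP, 10.0 kcal/mol, to ωB97M-V/def2-TZVP, 16.0 kcal/mol. In its class the 338 steps computed alike have a median move of +6.1 kcal/mol; eight of ten moves range from +5.4 kcal/mol to +6.8 kcal/mol: this step lies inside that span. The ωB97M-V/def2-TZVP barrier of a next step computed alike is estimated from its B3LYP-D3(BJ)/def2-SVP barrier by adding the class's median, and 0.7 kcal/mol is the allowance: eight of ten or more of the counted steps lay inside. By themselves this step's two barriers differ by 6.0 kcal/mol; adding the median gives 16.1 kcal/mol and leaves 0.1 kcal/mol: within the allowance. This step is itself among the 338 steps counted.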